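`CO[C:3]1=[C:4](C(F)(F)F)[CH2:6][S:8](=O)(=O)[CH2:9]1>>CO[C:3]([C:4](C(F)(F)F)=[CH2:6])=[CH2:9].O=[S:8]=O`

`CO[C:3]1=[C:4](OC(C)C)[CH2:6][S:8](=O)(=O)[CH2:9]1>>CO[C:3]([C:4](OC(C)C)=[CH2:6])=[CH2:9].O=[S:8]=O`

Taken from left to right as drawn, the one reaction is a cheletropic loss of sulfur dioxide from a 3-sulfolene to a diene and so is the other.

The trifluoromethyl member and the isopropoxy member differ in one group, the substituent on C4: a trifluoromethyl group attached through its carbon in the one, an isopropoxy group attached through its oxygen in the other. The left-hand side of each reaction is a single molecule, a five-membered ring of C3, C4, C6, S8 and C9, with a double bond between C3 and C4, a methoxy group on C3 and two oxygen atoms on S8. The right-hand side holds two molecules: sulfur dioxide, which contains S8, and an open-chain diene with the carbon sequence C6, C4, C3, C9. In both reactions, two bonds break, C6-S8 and C9-S8, and the ring is gone. C6-C4 rises to a double bond, C3-C9 rises to a double bond, and C4-C3 drops to a single bond. On the left-hand side, the changed group stands on C4, a ring carbon of the double bond and a neighbour of C6, which is bonded to S8. On the right-hand side, it stands on C4 as an inner carbon of the diene, between the methylene end C6 and C3.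

For both members the reaction energy is taken between the separate, relaxed molecules of the two sides, right-hand side less left-hand side; only the level changes; the reaction energies stay electronic and in the gas phase; a difference of 1.0 kcal/mol or less is too close to call; above that, the lower reaction energy is the more negative or less positive one; the four numbers rest on the structures optimised at B3LYP-D3(BJ)/def2-SVP. At B3LYP-D3(BJ)/def2-SVP, 3.0 kcal/mol is computed as the reaction energy of the trifluoromethyl member, 2.4 kcal/mol as that of the isopropoxy member: too close to call, the difference being 0.6 kcal/mol. At ωB97M-V/def2-TZVP the trifluoromethyl member shows a reaction energy of 12.8 kcal/mol, the isopropoxy member one of 11.2 kcal/mol, so that the isopropoxy member lies 1.6 kcal/mol lower. On paper, the isopropoxy member's reaction forwards and the trifluoromethyl member's backwards add up to an exchange, whose energy is the isopropoxy member's reaction energy less the trifluoromethyl member's. Putting ωB97M-V/def2-TZVP in place of B3LYP-D3(BJ)/def2-SVP shifts the trifluoromethyl member's reaction energy by +9.8 kcal/mol and the isopropoxy member's by +8.8 kcal/mol; the difference reads -0.6 kcal/mol at B3LYP-D3(BJ)/def2-SVP and -1.6 kcal/mol at ωB97M-V/def2-TZVP and so changes by 1.0 kcal/mol. In this class, where 397 pairs of 293 reactions are counted, one reaction energy shifts by 9.1 kcal/mol and a pair's difference by 0.7 kcal/mol (median sizes); in eight pairs out of ten the difference changes by 1.5 kcal/mol at most; a lower member can be named at B3LYP-D3(BJ)/def2-SVP in 300 pairs: at ωB97M-V/def2-TZVP the same member is lower in 269, the other in none, and the call is too close in 31; this pair was itself counted. On a further pair from this class, take the difference as it stands at B3LYP-D3(BJ)/def2-SVP and use that value at ωB97M-V/def2-TZVP: eight pairs out of ten stay within 1.5 kcal/mol; the ranking is kept in 269 of 300 ranked pairs; one reaction energy alone shifts by 9.1 kcal/mol in the median, at least double the 0.7 kcal/mol of a difference; the 1.5 kcal/mol reflects how the differences scatter, not how accurate either level is. This pair: a change of 1.0 kcal/mol in the difference, within the 1.5 kcal/mol that covers eight pairs in ten; the call is too close at B3LYP-D3(BJ)/def2-SVP; at ωB97M-V/def2-TZVP the lower reaction energy belongs to the isopropoxy member.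

How often such an estimate holds was counted on some computed cases of the class; for further cases it may hold less often.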